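`[CH3:7][CH3:6].C=N[N:9]=[CH2:1]`

The ring of reacting atoms at the saddle point has six members, H7, C7, C6, H6, N9 and C1, in the step `[CH3:7][CH3:6].C=N[N:9]=[CH2:1]>>[CH2:7]=[CH2:6].C=N[NH:9][CH3:1]`. A carbon-hydrogen bond forms, a hydrogen-nitrogen bond forms, two carbon-hydrogen bonds break, a carbon-carbon single bond becomes a double bond and a carbon-nitrogen double bond becomes a single bond: this step and the other members of its class, steps that start from two molecules, taken from a public data set and computed anew, share this pattern of bonds. The sorting looks at the changing bonds and at which of them share an atom, at nothing beyond in the molecules; the members hold up to 9 non-hydrogen atoms. One molecule is ethane, `[CH3:7][CH3:6]`: two carbons, C6 and C7, joined by a single bond. The reacting hydrogens are H6 on C6 and H7 on C7, and each of these two carbons carries two further hydrogens. The second molecule is formaldehyde azine, `C=N[N:9]=[CH2:1]`, an open chain of four heavy atoms with two nitrogens in the middle and a methylene group at each end. Its reacting end is C1, a methylene carbon with two hydrogens of its own, double-bonded to N9. The other neighbour of N9 is the second nitrogen of the chain, which is double-bonded to the far methylene group. H7 moves from C7 to C1: C7-H7 breaks and H7-C1 forms. H6 moves from C6 to N9: C6-H6 breaks and H6-N9 forms. C6-C7 rises to a double bond, and C1-N9 drops to a single bond. One product is ethene, `[CH2:7]=[CH2:6]`. In the other, `C=N[NH:9][CH3:1]`, C1 is now a methyl carbon and N9 bears the former H6. The two barriers are taken from the separated molecules; one level serves throughout, B3LYP-D3(BJ)/def2-SVP in the gas phase, for geometries and harmonic frequencies too; in this class two molecules meet at the saddle point. The energy that vibrations keep at absolute zero, the zero-point energy, differs between starting point and saddle point: that difference is added to the electronic barrier. This step's barrier: 44.5 kcal/mol in electronic energy, 41.7 kcal/mol with zero-point energy; the correction is -2.8 kcal/mol. Four in five of 43 counted steps of the class show a correction from -3.8 kcal/mol to -2.5 kcal/mol, median -3.1 kcal/mol; this step's correction lies inside that range. The rule to carry over: electronic barrier less 3.1 kcal/mol gives the barrier with zero-point energy, within 0.7 kcal/mol for at least four in five counted steps. Checked on this step itself: 41.4 kcal/mol from the rule, 41.7 kcal/mol from the calculation, a distance of 0.3 kcal/mol, inside the margin. With the geometries unchanged, a better level, ωB97M-V/def2-TZVP, gives this step an electronic barrier of 53.5 kcal/mol.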